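`C=N[C:1](=[C:8]=O)[CH2:7][CH:6]=O`

Let us start with the bonds. C8-C6 forms and C6-C7 breaks. That is what the drawing asks for when we set `C=N[C:1](=[C:8]=O)[CH2:7][CH:6]=O` beside `C=N[C:1]([C:8](=O)[CH:6]=O)=[CH2:7]`. The aldehyde carbon C6 leaves the methylene carbon C7 and ends up on the ketene carbon C8. C1 is joined to both C7 and C8 throughout. Alongside this, C1-C7 rises to a double bond, and C8-C1 drops to a single bond. C8 keeps its oxygen and becomes a ketone carbon with the formyl group next to it, while C7 becomes a terminal methylene end. The imine nitrogen on C1 keeps its place in both drawings.

At the saddle point the reacting atoms C1, C7, C6 and C8 form a ring of four atoms. The saddle point and the minima on both sides of it are optimised at B3LYP-D3(BJ)/def2-SVP, and every other level we write on the board is a single point on those structures.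

What do we want to know? How high is the climb for moving a formyl group across C1? What separates the two ends of the path in energy? And what does each of the other levels make of this same saddle point?

A word on conventions comes ahead of the values: energies are given in electronic energy at B3LYP-D3(BJ)/def2-SVP in the gas phase, unless something else is named, and a barrier is counted from the minimum at the reactant end of the path. At the geometry's own level we find a barrier of 57.3 kcal/mol in electronic energy above the minimum at the reactant end of the path at B3LYP-D3(BJ)/def2-SVP in the gas phase. For the two ends the calculation gives a reaction energy of -2.1 kcal/mol in electronic energy between the minima at the two ends of the path at B3LYP-D3(BJ)/def2-SVP in the gas phase.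

Now we move on to the second entry on the board. There we get a barrier of 57.6 kcal/mol in electronic energy above the minimum at the reactant end of the path at B3LYP/def2-SVP//B3LYP-D3(BJ)/def2-SVP in the gas phase. The two ends are then separated by a reaction energy of -1.4 kcal/mol in electronic energy between the minima at the two ends of the path at B3LYP/def2-SVP//B3LYP-D3(BJ)/def2-SVP in the gas phase. Setting these two entries side by side, we note that at B3LYP-D3(BJ)/def2-SVP, in electronic energy, the D3(BJ) dispersion term moves the barrier, counted from the minimum at the reactant end of the path, by 0.3 kcal/mol, which counts as about the same.

We turn to the third entry on the board. The single points yield a barrier of 64.6 kcal/mol in electronic energy above the minimum at the reactant end of the path at M06-2X/def2-TZVP//B3LYP-D3(BJ)/def2-SVP in the gas phase. Set against our starting value, going from B3LYP-D3(BJ)/def2-SVP to M06-2X/def2-TZVP//B3LYP-D3(BJ)/def2-SVP, in electronic energy in the gas phase, raises the barrier, counted from the minimum at the reactant end of the path, by 7.3 kcal/mol. Between reactant and product we write a reaction energy of -0.6 kcal/mol in electronic energy between the minima at the two ends of the path at M06-2X/def2-TZVP//B3LYP-D3(BJ)/def2-SVP in the gas phase.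

One entry remains. For the two ends of the path we obtain a reaction energy of -1.2 kcal/mol in electronic energy between the minima at the two ends of the path at ωB97M-V/def2-TZVP//B3LYP-D3(BJ)/def2-SVP in the gas phase. For the formyl shift itself we note a barrier of 64.5 kcal/mol in electronic energy above the minimum at the reactant end of the path at ωB97M-V/def2-TZVP//B3LYP-D3(BJ)/def2-SVP in the gas phase. Against the geometry's own level, going from B3LYP-D3(BJ)/def2-SVP to ωB97M-V/def2-TZVP//B3LYP-D3(BJ)/def2-SVP, in electronic energy in the gas phase, raises the barrier, counted from the minimum at the reactant end of the path, by 7.2 kcal/mol.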